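Read the groups off the drawing: an amino group and a methyl group sit on the two ends of a carbon-carbon double bond, and the other molecule has a ketone carbon directly attached to a carbon-carbon triple bond. The step as drawn is `C/[CH:1]=[CH:4]\N.C#[C:9][C:5](C)=O>>C#[C:9][CH:1](C)[CH:4](N)[C:5](C)=O`. What is called its class here: steps of two public data sets, computed anew, whose bonds form, break and change in order between the same elements and in the same pattern as this one's. In the first molecule, an enamine, C4 bears the amino group and one hydrogen, C1 bears the methyl group and one hydrogen, and the double bond joins C1 to C4. In the second, a methyl ketone, C5 is the carbonyl carbon: it carries the oxygen, a methyl group and C9. C9 is the inner carbon of a terminal alkyne, and the other alkyne carbon carries a hydrogen. Neither molecule has a formal charge as drawn. The bond cut in this step is the single bond between the ketone carbon and the alkyne carbon: C5-C9 breaks. Two bonds form, C5-C4 and C9-C1, and C4-C1 drops to a single bond. The two alkene carbons thus end up between the two pieces of the ketone. The four atoms concerned are C1, C4, C5 and C9, and at the saddle point they form a ring of four atoms. The product is an open chain: C4 now bears the acetyl group next to its amino group and hydrogen, and C1 bears the ethynyl group next to its methyl group and hydrogen. On geometries from B3LYP-D3(BJ)/def2-SVP throughout: electronic energies in the gas phase, with barriers from the separated molecules. Between M06-2X/def2-TZVP and ωB97M-V/def2-TZVP this step's barrier moves by -0.2 kcal/mol: from 56.5 kcal/mol to 56.3 kcal/mol. Its class, 189 steps computed alike, has a median of +0.1 kcal/mol for that change, with eight of ten from -1.0 kcal/mol to +1.5 kcal/mol: this step lies inside that span. A small median move, +0.1 kcal/mol: what counts on a next step of this class computed alike is the allowance, 1.4 kcal/mol around the barrier at M06-2X/def2-TZVP with the median added: it held in eight of ten or more of these steps. For this step the sum is 56.6 kcal/mol and the barrier at ωB97M-V/def2-TZVP 56.3 kcal/mol: 0.3 kcal/mol apart, within the allowance; with nothing added the two barriers lie 0.2 kcal/mol apart; this step is itself among the 189 steps counted.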